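I start with what is drawn. One partner is methane, `[CH4:4]`. The other is `N=[C:9]=[N:2][CH:6]=[CH2:1]`, a chain with a vinyl group on one side of N2 and a cumulated carbon, C9, on the other. C9 carries a terminal nitrogen with one hydrogen. C1 is the methylene end of the vinyl group, C6 the carbon next to N2.

The product is `[H]/N=[C:9](\[N:2]=[CH:6]/[CH3:1])[CH3:4]`. I list the bonds. C4-H4 breaks. C1-H4 forms. C4-C9 forms. In the drawing C1-C6 drops to a single bond, C6-N2 rises to a double bond, and C9-N2 drops to a single bond. I count the reacting atoms round: C1, C6, N2, C9, C4, H4. At the transition state they form a ring of six atoms.

Now what one would expect from the structures alone. The forecaster reasoned that the lone pair on N2 feeds into the vinyl group, so that C1 should take up H4 as a proton. It thought that C9 should pull in the methyl carbon once that carbon is left carbanion-like. The forecaster argued that the two events would not be symmetric. It expected C4-H4 to change before C4-C9, and it expected one transition state with two stages along the path. The forecaster judged that methane has a strong, nonpolar bond to hydrogen and could not stabilise a growing charge separation, so the barrier should be very high. It reasoned that the bonds traded are roughly balanced in energy, so the transition state should be central.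

I fix my conventions and then walk. On energies: what follows is electronic energy at B3LYP-D3(BJ)/def2-SVP in the gas phase wherever nothing else is named, with each barrier counted from the complex of the two partners. On bonds: by bond order is meant the Wiberg bond order in the IAO basis, by charge the IAO charge.

I go to the reactant end and look at where H4 and C4 stand relative to the chain. In the calculation, 4% into the stretch of the path in which the bonds change, the electronic energy at B3LYP-D3(BJ)/def2-SVP in the gas phase stands at 28.1 kcal/mol above the complex of the two partners; C1-H4 is 1.93 Å long (bond order 0.04), C4-C9 is 2.40 Å long (0.05), C4-H4 is 1.07 Å long (0.90).

Next I want the middle, where H4 sits between its two carbons. There, 51% into that stretch the energy stands at 58.3 kcal/mol; C1-H4 is 1.40 Å long (bond order 0.46), C4-C9 is 2.06 Å long (0.46), C4-H4 is 1.41 Å long (0.41).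

Where is the saddle point on this stretch? The transition state lies at 49% of the stretch of the path in which the bonds change. The blind forecast that the transition state would be central holds: judged by how far the bond changes have come, the transition state is central.

What do the two forming bonds look like there? The computed bond orders say that at the transition state, C1-H4 and C4-C9 are about equally far along.

Now each bond's midpoint, taken one by one. C4-H4 is half changed at 48% of the stretch of the path in which the bonds change. C1-H4 is half changed at 51% of that stretch. C4-C9 is half changed at 53% of that stretch.

On the sequence of these two bonds, the blind forecast that C4-H4 would change before C4-C9 along the path stays open: the calculation does not settle it.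

As to the shape of the path: the forecast that the path would run in two stages does not hold: along the path the bonds change in one stage.

How high is the top? The optimised saddle point gives a 58.6 kcal/mol barrier in electronic energy above the complex of the two partners at B3LYP-D3(BJ)/def2-SVP in the gas phase. Beside it stands a 60.4 kcal/mol barrier in electronic energy above the complex of the two partners at ωB97M-V/def2-TZVP//B3LYP-D3(BJ)/def2-SVP in the gas phase.

The blind forecast of 58.0 kcal/mol for the barrier in electronic energy above the complex of the two partners at B3LYP-D3(BJ)/def2-SVP in the gas phase was 0.6 kcal/mol too low, which counts as a hit.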